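In `C[C:1]1=[C:9](c2ccc(F)cc2)[CH2:7][C:6](=[O:5])[CH2:8]1>>C[C:1]([C:9](c1ccc(F)cc1)=[CH2:7])=[CH2:8].[C-:6]#[O+:5]` the bonds that have to break are C7-C6 and C8-C6, and no bond has to be made between atoms that stand apart in the reactant. The reactant is a cyclic ketone with a five-membered ring that holds one carbon-carbon double bond. Its carbonyl carbon C6 bears the oxygen O5 and stands between the methylene carbons C7 and C8. C7 is bonded to C9, C8 is bonded to C1, and the ring's double bond joins C9 to C1. C9 carries a para-fluorophenyl group and C1 a methyl group. When those two ring bonds break, C6 leaves the ring with O5 as carbon monoxide, a neutral molecule drawn with a formal negative charge on C6 and a formal positive charge on O5, and C6-O5 rises to a triple bond. The remaining four ring carbons open into a chain: C7-C9 rises to a double bond, C1-C8 rises to a double bond, and C9-C1 drops to a single bond. The new diene has C7 and C8 as its methylene ends, each now bonded to one other carbon. This reaction's class has a card (a summary in numbers, counted over reactions of one class), which rests on 32 reactions of our own computing; each is, as drawn, a cheletropic loss of carbon monoxide from a cyclic ketone to a diene; these reactions all start from a 3-cyclopentenone with a chloro, methoxycarbonyl, methyl, phenyl or trifluoromethyl group on one double-bond carbon and an aryl or hetaryl group on the other. The card's reactions differ from one another in the group on the other double-bond carbon. A barrier counts from the minimum at the reactant end of the path; all energies are electronic, at ωB97M-V/def2-TZVP//B3LYP-D3(BJ)/def2-SVP in the gas phase. From 55.0 kcal/mol to 58.1 kcal/mol run the middle eight tenths of the card's barriers; the median of all is 57.3 kcal/mol. The card's test on itself: each member is left out in turn and given the median of the others; the mean absolute error is 0.9 kcal/mol, and 81% of the estimates lie within two kcal/mol. This reaction's own estimate, made without it, is 57.3 kcal/mol. The barrier that the calculation finds for this reaction is 57.9 kcal/mol. This reaction's barrier falls inside the span of eight of ten of the card's barriers. The estimate missed by 0.6 kcal/mol, too low; that is smaller than the card's mean error of 0.9 kcal/mol. The card tells the two breaking bonds by their length: in each of its reactions the shorter one and the longer one; at the saddle point, the shorter breaking bond (C7-C6 here) spans 2.07 Å to 2.12 Å over the card's middle eight tenths, is estimated at 2.09 Å and calculated at 2.08 Å; the longer breaking bond (C8-C6 here) spans 2.13 Å to 2.19 Å over the card's middle eight tenths, is estimated at 2.16 Å and calculated at 2.15 Å.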